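Which bonds change in the step `[BH3-:6][NH3+:7].c1ccc(/[CH:9]=[N:4]/c2ccco2)cc1>>[BH2:6][NH2:7].c1ccc([CH2:9][NH:4]c2ccco2)cc1`, and what does the calculation give for its barrier? The step drawn here, read from left to right, is a transfer of two hydrogens from an amine borane to an imine. The bonds to be made are H7-N4 and H6-C9, and the bonds to be broken are H7-N7 and B6-H6. In the amine borane, B6 and N7 are joined by a single bond. B6 carries three hydrogens, H6 among them, and a formal negative charge; N7 carries three hydrogens, H7 among them, and a formal positive charge. In the imine, C9 and N4 are joined by a double bond. C9 carries one hydrogen and a phenyl ring. N4 carries no hydrogen and is bonded to a furan ring at the ring carbon next to the ring oxygen; that ring has five atoms, four carbons and one oxygen. H7 passes from N7 to N4, and H6 passes from B6 to C9, one hydrogen to each end of C9-N4, which drops to a single bond. On the product side, C9 carries two hydrogens, the former H6 and the one it had, beside the phenyl ring and N4. N4 has three single bonds, to the former H7, C9 and the furan carbon. The other product has B6 bonded to N7, with two hydrogens on each atom and no formal charge on either. Every structure stays as optimised in the gas phase; a solvent model changes the energy alone; a barrier is counted from the separated molecules; all barriers rest on electronic energies from B3LYP-D3(BJ)/def2-SVP. This step's barrier stands at 7.8 kcal/mol in the gas phase and at 16.8 kcal/mol in a conductor-like polarizable continuum model of acetonitrile; that makes a shift of +9.0 kcal/mol. In the class as counted, 117 steps, the median shift of the barrier is +9.4 kcal/mol; eight of ten lie between +6.9 kcal/mol and +11.1 kcal/mol; this step, itself counted, lies within that span. Should a further step of the class come up, its barrier in the gas phase plus 9.4 kcal/mol stands for the one in the conductor-like model of acetonitrile, plus or minus 2.5 kcal/mol, the span's greatest distance from the median; the margin takes up the spread of the shift: how near a continuum model comes to a real solvent is another matter. Carried out on this step, the rule gives 7.8 kcal/mol plus 9.4 kcal/mol, that is 17.2 kcal/mol, and the calculation in the conductor-like model of acetonitrile has 16.8 kcal/mol; the two lie 0.4 kcal/mol apart, inside the margin; with nothing added the gap would be 9.0 kcal/mol.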